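The bonds to be made in `C/[N+:4]([CH2-:1])=[CH:2]\[C:6](C)=O.CC[C:7]#[CH:3]>>CC[C:7]1=[CH:3][CH2:1][N:4](C)[C@H:2]1[C:6](C)=O` are C2-C7 and C1-C3. The step drawn here, read from left to right, is a 1,3-dipolar cycloaddition of an azomethine ylide to an alkyne. The azomethine ylide is a chain of three atoms: C1, N4 and C2. C1 is a methylene end with a formal negative charge. N4 carries a formal positive charge, a methyl group and a double bond to C2. C2 bears one hydrogen and an acetyl group, attached through its carbonyl carbon C6. The alkyne is terminal: C3 bears one hydrogen, and C7 bears an ethyl group. C2 of the ylide bonds to the ethyl-bearing C7, and the methylene end C1 bonds to the terminal C3. No bond breaks outright, and C7-C3 drops to a double bond. The product holds a new five-membered ring of N4, C2, C7, C3 and C1, and it carries no formal charge. N4 is now an amine nitrogen with three single bonds, and C2 is a stereocentre with the configuration as drawn. Geometries from B3LYP-D3(BJ)/def2-SVP; on them electronic energies in the gas phase, barriers from the separated molecules. This step's barrier is 10.3 kcal/mol at B3LYP/def2-SVP and 2.1 kcal/mol at B3LYP-D3(BJ)/def2-SVP: it moves by -8.2 kcal/mol. Computed alike, 209 steps of its class show a median move of -8.3 kcal/mol; eight of ten are found in the span from -10.0 kcal/mol to -6.9 kcal/mol: this step lies inside that span. In eight of ten or more of these steps the class's median, added to the barrier at B3LYP/def2-SVP, gave the barrier at B3LYP-D3(BJ)/def2-SVP to within 1.7 kcal/mol: on a next step of the class computed alike allow for that much. The bare distance between this step's two barriers is 8.2 kcal/mol; the sum comes to 2.0 kcal/mol with the median, 0.1 kcal/mol away: within the allowance. This step belongs to the 209 steps counted.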